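Start with the step as drawn, `NC(=O)[C:9](/[CH:7]=[CH:4]\[CH:6]=[CH2:3])=[O:1]>>NC(=O)[C:9]1=[CH:7][CH:4]=[CH:6][CH2:3][O:1]1`, and read off what sits on the reacting atoms. C9 carries the amide group: the amide carbonyl carbon is bonded straight to C9, and the amide nitrogen hangs on that carbonyl carbon. What about the other carbons of the chain? C7, C4 and C6 each bear one hydrogen, and C3 is a methylene end with two hydrogens. O1 is the carbonyl oxygen on C9, and it bears nothing else. You can see, then, that the amide group is the one substituent on this chain of reacting atoms, and it stands on the carbon that holds O1.

As drawn, from left to right, this step is a 6 pi electrocyclic ring closure.

Now walk along the reactant, `[CH2:3]=[CH:6]/[CH:4]=[CH:7]\[C:9](=[O:1])C(N)=O`, from one end to the other. It is an open chain. C3 is double-bonded to C6, C6 is single-bonded to C4, C4 is double-bonded to C7, C7 is single-bonded to C9, and C9 is double-bonded to O1. Across the C4-C7 double bond, C6 and C9 are drawn cis. Now compare the product, `NC(=O)C1=CC=CCO1`. Its ring, as drawn, has six atoms: five carbons and one oxygen.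

Which bonds change between these two structures? One bond forms, and that is C3-O1, the new bond that joins the two ends of the chain. Nothing breaks outright. The remaining changes are changes of order, and the drawn structures show each of them. C3-C6 drops to a single bond, C4-C7 drops to a single bond, and C9-O1 drops to a single bond. Meanwhile C6-C4 rises to a double bond, and C7-C9 rises to a double bond.

Where does that leave the atoms you began with? C3 is now a ring methylene, with its two hydrogens, bonded to O1 and C6. O1 is a ring oxygen between C3 and C9. C9 is a ring carbon bonded to O1 and C7, and it still carries the amide group, whose own bonds are the same on both sides.

Counted from the minimum at the reactant end of the path, the energies are electronic, at B3LYP-D3(BJ)/def2-SVP in the gas phase; how far a bond has come is measured by the share made of its change in Wiberg bond order from end to end of the path. The step has a barrier of 16.6 kcal/mol and a reaction energy of -4.6 kcal/mol. At the saddle point C3-O1 measures 1.97 Å (bond order 0.40). The forming bond has come 39% of its way at the saddle point; the 174 steps of its class computed alike show a median of 40%, eight of ten between 37% and 41%: this step lies inside that span. Of these steps the half with a reaction energy of -22.7 kcal/mol or under has its saddle points at a median of 41%, the other half at 39%: in this class the two halves do not part clearly; this step is of the less downhill half. Beside two other classes computed alike, from the most downhill on, each with its median reaction energy and the median of how far the bonds have come at its saddle points: a Diels-Alder reaction, 3,848 steps: -34.9 kcal/mol, 35%; this step's class, 174 steps: -22.7 kcal/mol, 40%; a 1,3-dipolar cycloaddition of nitrous oxide to an alkene, 71 steps: +0.9 kcal/mol, 42%. At the more reliable ωB97M-V/def2-TZVP the median reaction energy for the 1,3-dipolar cycloaddition of nitrous oxide to an alkene would be about -5 kcal/mol in place of +0.9 kcal/mol, so over half of the steps counted for it are downhill, not uphill.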